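The forecaster thought of the bridge before anything else. The step as drawn is `CO[C:7]1=[CH:3][C@H:11]2[O:5][C:4](=O)[C@@H:2]1[C:6](SC)=[C:1]2C>>CO[c:7]1[cH:3][cH:11][c:1](C)[c:6](SC)[cH:2]1.O=[C:4]=[O:5]`.

In the reactant, C2 and C11 are bridgeheads, and each carries one hydrogen. Three links of two atoms join them: C7 and C3, joined by a double bond; C6 and C1, joined by a double bond; and C4 and O5, the carbonyl carbon and the ring oxygen. The carbons C2, C7, C3, C11, C1 and C6 make up a six-membered ring. A methoxy group sits on C7, a methylthio group on C6 and a methyl group on C1. Two drawn bonds break, C2-C4 and C11-O5, and the products are a benzene ring and carbon dioxide.

As drawn, from left to right, this step is a retro-Diels-Alder loss of carbon dioxide from the bicyclic adduct of a 2-pyrone and an alkyne.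

How high should the barrier be? The forecaster reasoned that the climb should be eased because the ring would end as a benzene ring. It argued that the leaving fragment would already be partly a carbonyl. It guessed one figure for the barrier from these two thoughts.

Which bond should stretch further? The forecaster thought that the methoxy oxygen on C7 would delocalize positive character at C11. It assumed that the methylthio and methyl groups would stabilize electron density left at C2, a mistake at least for the methyl, which is an electron donor. It argued that O5 would be a good leaving end, and it reasoned that carbon-carbon bonds would be stiffer than carbon-oxygen bonds, which is mistaken as a general rule, since carbon-oxygen single bonds are usually slightly stiffer. From this it expected C11-O5 to be the longer of the two at the transition state, with C2-C4 somewhat shorter.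

What should the transition state look like? The forecaster reasoned that the step would be strongly exothermic, so it expected a transition state that resembles the reactant and called it early.

Now the two bonds, one at a time, beginning with the carbon-carbon bond. The optimised reactant has C2-C4 measuring 1.54 Å at the reactant end of the path, and the saddle point has C2-C4 measuring 1.67 Å at the transition state. The forecast of 2.12 Å for C2-C4 was 0.45 Å too long.

The bond to oxygen comes next. In the calculation the reactant carries C11-O5 measuring 1.47 Å at the reactant end of the path, and the saddle point carries C11-O5 measuring 1.95 Å at the transition state. The forecast of 2.20 Å for C11-O5 was 0.25 Å too long.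

How far have these bonds come at that point? By bond order is meant the Wiberg bond order in the IAO basis, by charge the IAO charge, at B3LYP-D3(BJ)/def2-SVP. The saddle point shows C2-C4 with a bond order of 0.75 at the transition state and C11-O5 with a bond order of 0.44. Around the ring, the same structure has C7-C3 with a bond order of 1.58 and C6-C1 with a bond order of 1.61, and the departing fragment has O5-C4 with a bond order of 1.38. C2-C4 has covered 18% of the way to its product bond order, and C11-O5 has covered 50% of the way to its product bond order. The two breaking bonds have made 34% of their change in bond order on average. The blind forecast that the transition state would be early holds: this is an early transition state.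

What of the sequence along the path? Along the path C11-O5 changes before C2-C4. The path runs in one stage, with a synchronicity of 0.53 at the transition state. On the bridge oxygen, the path starts with O5 with a charge of -0.34 e at the reactant end of the path and reaches O5 with a charge of -0.42 e at the transition state.

What remains are the energies. What follows is electronic energy at ωB97M-V/def2-TZVP on geometries from B3LYP-D3(BJ)/def2-SVP in the gas phase wherever nothing else is named, with each barrier counted from the reactant at its lowest located minimum. The overall balance of the step is a reaction energy of -38.5 kcal/mol in electronic energy between the separate, relaxed molecules of the two sides at ωB97M-V/def2-TZVP//B3LYP-D3(BJ)/def2-SVP in the gas phase.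

The last question is the climb to the saddle point. With the saddle point and the minima on both sides kept as optimised at B3LYP-D3(BJ)/def2-SVP, the barrier in electronic energy above the reactant at its lowest located minimum in the gas phase comes to 12.1 kcal/mol at B3LYP-D3(BJ)/def2-SVP, 11.5 kcal/mol at B3LYP-D3(BJ)/6-31G(d), 17.6 kcal/mol at M06-2X/6-311+G(d,p), 17.8 kcal/mol at M06-2X/def2-TZVP and 17.3 kcal/mol at ωB97M-V/def2-TZVP. The blind forecast of 26.0 kcal/mol for the barrier in electronic energy above the reactant at its lowest located minimum at ωB97M-V/def2-TZVP//B3LYP-D3(BJ)/def2-SVP in the gas phase was 8.7 kcal/mol too high.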